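Question: how does the formyl group of `C[CH:3]([CH:6]=O)/[C:1](N)=[CH:5]\N` travel from C3 to C5 to give `C/C=C(/N)C(N)C=O`, and what does the passage cost?

Start with the groups as drawn in `C[CH:3]([CH:6]=O)/[C:1](N)=[CH:5]\N`. C3 is a saturated carbon that carries a methyl group, one hydrogen, the formyl carbon C6 and the alkene carbon C1. C1 bears an amino group and is double-bonded to C5, and C5 bears the second amino group and a hydrogen. In `C/[CH:3]=[C:1](/N)[CH:5](N)[CH:6]=O` the formyl carbon sits on C5, and the double bond lies between C3 and C1. So C3-C6 breaks and C6-C5 forms. C3-C1 rises to a double bond, and C1-C5 drops to a single bond. The reacting atoms C3, C1, C5 and C6 form a ring of four atoms at the transition state.

What would one expect from these structures alone? The forecaster reasoned that the pi bond merely relocates while the formyl group shifts, so the path should run in one stage through one saddle point. The forecaster argued that the two amino groups and the methyl group could stabilise positive character on the three-carbon fragment, and that this should make the loosening of the old bond to C6 cheaper. It reasoned further that the carbonyl pi orbital of the migrating group could engage the three-carbon fragment during the passage. The forecaster concluded that the barrier should lie below that of a plain alkyl shift. From the same cation-like view of the fragment, C3-C6 was expected to change before C6-C5. The forecaster pictured the formyl carbon midway over the fragment at the saddle point, so the transition state was expected to be central.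

Now follow the path from the reactant end. Two conventions come beforehand: what follows is electronic energy at B3LYP-D3(BJ)/def2-SVP in the gas phase wherever nothing else is named, with each barrier counted from the minimum at the reactant end of the path, and charges are IAO charges and bond orders are Wiberg bond orders in the IAO basis. The thing to look at near the start is where C6 stands relative to its old and its new partner: 2% into the stretch of the path in which the bonds change, the electronic energy at B3LYP-D3(BJ)/def2-SVP in the gas phase stands at 13.6 kcal/mol above the minimum at the reactant end of the path; C6-C5 is 2.55 Å long (bond order 0.07), C3-C6 is 1.56 Å long (0.92). Next, look at the same two distances at the top of the profile: 51% into that stretch the energy stands at 44.7 kcal/mol; C6-C5 is 1.91 Å long (bond order 0.51), C3-C6 is 1.92 Å long (0.51). Where does the transition state lie? The transition state comes at 51% of the stretch of the path in which the bonds change. On its position, the blind forecast that the transition state would be central holds: judged by how far the bond changes have come, the transition state is central.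

Do the two sigma bonds change one after the other? C6-C5 reaches half of its change at 49% of the stretch of the path in which the bonds change, and C3-C6 reaches half of its change at 52% of that stretch. Turning to the sequence: the blind forecast that C3-C6 would change before C6-C5 along the path does not hold: along the path C6-C5 and C3-C6 change together. The forecast that the path would run in one stage holds: the path has a single stage.

How high is the passage? The path's own summit corresponds to a 44.7 kcal/mol barrier in electronic energy above the minimum at the reactant end of the path at B3LYP-D3(BJ)/def2-SVP in the gas phase. A single-point energy on the same geometries yields a 46.0 kcal/mol barrier in electronic energy above the minimum at the reactant end of the path at ωB97M-V/def2-TZVP//B3LYP-D3(BJ)/def2-SVP in the gas phase. As for the height, the blind forecast of 33.0 kcal/mol for the barrier in electronic energy above the minimum at the reactant end of the path at B3LYP-D3(BJ)/def2-SVP in the gas phase was 11.7 kcal/mol too low.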